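Two bonds have to be made in `CC[N+:2](=[CH2:7])[O-:5].CC(C)OC[C:1]#[CH:6]>>CC[N:2]1[CH2:7][CH:6]=[C:1](COC(C)C)[O:5]1`: C7-C6 and O5-C1. Nothing in the drawing is broken outright. C7-N2 drops to a single bond, and the triple bond C6-C1 ends as a double bond. What do the two partners bring? On the left, C7 is a methylene end joined to N2, which bears an ethyl group and the positive formal charge, while O5 bears the negative one. On the right, C6 is the terminal alkyne carbon with its hydrogen, and C1 carries the side chain with the ether oxygen. In the product, N2, C7, C6, C1 and O5 make up a five-membered ring, and the formal charges are gone.

The step drawn here, read from left to right, is a 1,3-dipolar cycloaddition of a nitrone to an alkyne.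

At the saddle point the reacting atoms form a ring of five atoms. The saddle point and the minima on both sides were optimised at B3LYP-D3(BJ)/def2-SVP, and every other level in this account is a single point on those same structures. How much of a barrier belongs to the molecules, and how much to the choice of level? That has to be asked level by level. The level is B3LYP-D3(BJ)/def2-SVP in the gas phase, the energies are given in electronic energy and a barrier is counted from the separated molecules, unless something else is named.

What does the dispersion term contribute? At B3LYP-D3(BJ)/def2-SVP, in electronic energy, the D3(BJ) dispersion term lowers the barrier, counted from the separated molecules, by 6.6 kcal/mol. And what does another basis set do, with the functional kept? In electronic energy in the gas phase, the change from B3LYP-D3(BJ)/def2-SVP to B3LYP-D3(BJ)/6-31G(d)//B3LYP-D3(BJ)/def2-SVP lowers the barrier, counted from the separated molecules, by 1.1 kcal/mol. What happens with a different functional on the original basis set? In electronic energy in the gas phase, the change from B3LYP-D3(BJ)/def2-SVP to PBE0-D3(BJ)/def2-SVP//B3LYP-D3(BJ)/def2-SVP lowers the barrier, counted from the separated molecules, by 1.5 kcal/mol. One further functional remains to be tried. In electronic energy in the gas phase, the change from B3LYP-D3(BJ)/def2-SVP to ωB97X-D/def2-SVP//B3LYP-D3(BJ)/def2-SVP raises the barrier, counted from the separated molecules, by 2.6 kcal/mol.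

Those are differences. How high is the barrier itself at each level? In the calculation, one set of structures, the saddle point and the minima on both sides as optimised at B3LYP-D3(BJ)/def2-SVP, gives a barrier in electronic energy above the separated molecules in the gas phase of 6.0 kcal/mol at B3LYP-D3(BJ)/def2-SVP, 12.6 kcal/mol at B3LYP/def2-SVP, 4.9 kcal/mol at B3LYP-D3(BJ)/6-31G(d), 4.5 kcal/mol at PBE0-D3(BJ)/def2-SVP and 8.6 kcal/mol at ωB97X-D/def2-SVP.

One quantity is still open: how much energy separates the two sides of the step, level by level? The geometry's own level puts it at a reaction energy of -51.7 kcal/mol in electronic energy between the separate, relaxed molecules of the two sides at B3LYP-D3(BJ)/def2-SVP in the gas phase. With the dispersion term left out, the calculation has a reaction energy of -45.9 kcal/mol in electronic energy between the separate, relaxed molecules of the two sides at B3LYP/def2-SVP//B3LYP-D3(BJ)/def2-SVP in the gas phase. The other basis set brings a reaction energy of -54.0 kcal/mol in electronic energy between the separate, relaxed molecules of the two sides at B3LYP-D3(BJ)/6-31G(d)//B3LYP-D3(BJ)/def2-SVP in the gas phase. The next functional brings a reaction energy of -59.4 kcal/mol in electronic energy between the separate, relaxed molecules of the two sides at PBE0-D3(BJ)/def2-SVP//B3LYP-D3(BJ)/def2-SVP in the gas phase. The remaining level gives a reaction energy of -57.1 kcal/mol in electronic energy between the separate, relaxed molecules of the two sides at ωB97X-D/def2-SVP//B3LYP-D3(BJ)/def2-SVP in the gas phase. Outside that comparison, ωB97M-V/def2-TZVP, which benchmarks usually find more accurate, gives this step a barrier of 11.2 kcal/mol and a reaction energy of -52.1 kcal/mol on the same geometries.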